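`CC(C)[C:9](=[N:6]\C)/[CH:7]=[C:3](/C)[O:1][C:5](C)=O>>CC(C)/[C:9]([N:6](C)[C:5](C)=O)=[CH:7]/[C:3](C)=[O:1]`

`C/[N:6]=[CH:9]/[CH:7]=[C:3](/C)[O:1][C:5](C)=O>>C[N:6](/[CH:9]=[CH:7]\[C:3](C)=[O:1])[C:5](C)=O`

The two reactions drawn here belong to one class: read from left to right, each is a 1,5-shift of an acyl group from oxygen to nitrogen.

The two structures differ in one position: the isopropyl member bears an isopropyl group on C9, and the hydrogen member bears a hydrogen atom there. Each reactant is an open chain. N6 carries a methyl group and is double-bonded to C9; C9 is joined to C7, C7 is double-bonded to C3, and C3 carries a methyl group and the oxygen O1. O1 is the ester oxygen of an acetate, whose carbonyl carbon is C5. In both members the bond N6-C5 forms and the bond O1-C5 breaks, and the acetyl group passes from O1 to N6. Along the chain, N6-C9 drops to a single bond, C9-C7 rises to a double bond, C7-C3 drops to a single bond and C3-O1 rises to a double bond. C9 keeps its three neighbours, and the varied group on it stands next to N6, the atom that receives the acetyl group. Each product is a ketone at C3, with O1 as its carbonyl oxygen and a double bond between C7 and C9, and N6 is an amide nitrogen carrying the methyl and acetyl groups.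

A gap is called only where it is larger than 1.0 kcal/mol; one set of geometries, from B3LYP-D3(BJ)/def2-SVP, serves both levels; every barrier below is an electronic energy in the gas phase; for either member a barrier is the height above the reactant at its lowest located minimum. At B3LYP-D3(BJ)/def2-SVP, the isopropyl member has a barrier of 5.7 kcal/mol and the hydrogen member one of 8.2 kcal/mol: the isopropyl member has the lower barrier, by 2.5 kcal/mol. The isopropyl member's barrier stands at 7.7 kcal/mol and the hydrogen member's at 10.7 kcal/mol at ωB97M-V/def2-TZVP; between the two lies a gap of 3.0 kcal/mol, the isopropyl member being the lower. The barriers move by +2.0 kcal/mol for the isopropyl member and by +2.5 kcal/mol for the hydrogen member between B3LYP-D3(BJ)/def2-SVP and ωB97M-V/def2-TZVP; the gap between the two, counted as the hydrogen member's barrier less the isopropyl member's, changes from +2.5 kcal/mol to +3.0 kcal/mol, by 0.5 kcal/mol. Over 151 counted pairs, made of 137 reactions of this class, a gap moves by 0.5 kcal/mol in the median where a barrier moves by 2.8 kcal/mol (sizes alone), and by 1.2 kcal/mol or less in eight pairs of ten; the order that is called at B3LYP-D3(BJ)/def2-SVP, in 92 pairs, stands at ωB97M-V/def2-TZVP in 84, is turned round in none and is too close to call in 8; this pair is among those counted. For a further pair of this class, the gap at B3LYP-D3(BJ)/def2-SVP carries over to ωB97M-V/def2-TZVP as it is, within 1.2 kcal/mol in eight cases of ten; a barrier by itself moves by 2.8 kcal/mol in the median, at least twice as far as a gap (0.5 kcal/mol); these numbers leave aside how near either level comes to the truth. This pair's gap moves by 0.5 kcal/mol, within the allowance of 1.2 kcal/mol; the order of the two holds, with the isopropyl member the lower at B3LYP-D3(BJ)/def2-SVP as at ωB97M-V/def2-TZVP.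

How often such an estimate holds was counted on some computed cases of the class; for further cases it may hold less often.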